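`C/[N:7]=[C:2](\C1CC1)[N-:6][N+:3]#[C:1]c1ccc([N+](=O)[O-])cc1`

A para-nitrophenyl group sits on C1 and a methyl group on N7, the two atoms at opposite ends of the open chain in `C/[N:7]=[C:2](\C1CC1)[N-:6][N+:3]#[C:1]c1ccc([N+](=O)[O-])cc1>>C[n:7]1[c:2](C2CC2)[n:6][n:3][c:1]1-c1ccc([N+](=O)[O-])cc1`. The step drawn here, read from left to right, is a ring closure of an N-imidoyl nitrile imine to a 4H-1,2,4-triazole. The chain runs from C1 through N3, N6 and C2 to N7. C1 has two neighbours, the nitrophenyl ring and N3, and it is tied to N3 by a triple bond. N3 bears a formal positive charge and N6, joined to it by a single bond, a formal negative charge. C2 carries a cyclopropyl group and links N6, through a single bond, to N7, through a double bond. C1 and N7 lie in one molecule, so the step has a single reactant and a single product. The one bond that forms is C1-N7. In a Kekulé drawing of the product, N6-C2 rises to a double bond, C2-N7 drops to a single bond, and C1-N3 stands as a double bond in place of the triple bond. The formal charges on N3 and N6 are gone. What is new in the product is a five-membered ring of three nitrogen atoms and two carbon atoms. In this ring, N7 bears the methyl group and is bonded to both C1 and C2, C1 bears the nitrophenyl group, C2 bears the cyclopropyl group, and N3 and N6 are neighbours with no substituent. Harmonic frequencies, geometries and energies all come from B3LYP-D3(BJ)/def2-SVP, gas phase; both barriers are heights above the reactant at its lowest located minimum; throughout this class one molecule passes through the saddle point. At absolute zero the vibrations still hold energy, the zero-point energy; its change up to the saddle point corrects the electronic barrier. In electronic energy the barrier is 4.1 kcal/mol, with zero-point energy 3.7 kcal/mol: this step's correction comes to -0.4 kcal/mol. 65 steps counted for the class: a median correction of -0.5 kcal/mol, four in five between -0.6 kcal/mol and -0.4 kcal/mol; this step's correction lies at the upper end of that range. With only the electronic barrier of a further step in hand: take off 0.5 kcal/mol, keep 0.1 kcal/mol as margin; at least four of five counted steps lay inside. 4.1 kcal/mol less 0.5 kcal/mol leaves 3.6 kcal/mol; computed: 3.7 kcal/mol; the gap, 0.1 kcal/mol, lies inside the margin.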